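What can anyone know about this step before a single energy exists? Whoever forecasts it sees the drawn structures, the bonds that change and the question asked, and sees no energy, no length and no bond order. The step as drawn is `FC(F)(F)[C:8](=[CH2:3])/[CH:4]=[CH:7]/CCC/[CH:1]=[CH:9]/Cl>>FC(F)(F)[C:8]1=[CH:4][C@H:7]2CCC[C@H:1]2[C@H:9](Cl)[CH2:3]1`. The step drawn here, read from left to right, is an intramolecular Diels-Alder reaction.

Start with what the drawing settles. A chain of four carbons runs C3, C8, C4, C7, with double bonds at C3-C8 and C4-C7, and the trifluoromethyl group stands on C8. A tether of three methylene carbons links C7 to C1. The double bond C9-C1 carries the chlorine on C9. Two bonds form, C3-C9 and C7-C1. C8-C4 rises to a double bond, while C3-C8, C4-C7 and C9-C1 each drop to a single bond. The product as drawn holds a six-membered ring fused to a five-membered ring.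

Everything beyond that is inference. The forecaster reasoned that the trifluoromethyl group would drain electron density from the four-carbon chain. It argued that the chlorine on C9 would do little to make C9-C1 a strong acceptor. It concluded that neither side would be activated in the usual sense. The forecaster expected the tether to hold the two ends together, and it thought that the tether would force an angled approach at some cost. The forecaster judged that the barrier would be typical of a neutral tethered case.

The forecaster then turned to the geometry of the saddle point. The forecaster expected the tether to pull C7-C1 short. It reasoned that C3-C9 would stay the longer of the two because chlorine on C9 should stabilise partial radical character there. The forecaster assumed that the forming bonds would remain distant from their final lengths and that the four-carbon chain would pyramidalize substantially. It concluded that the transition state would be central.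

What has to be known to test this? The plainest quantity comes before any other: the distance across each new bond at the saddle point. The optimised structure has C3-C9 at 2.19 Å at the transition state. The forecast of 2.45 Å for C3-C9 proved 0.26 Å too long. For the bond beside the tether, the same structure has C7-C1 at 2.33 Å. The forecast of 2.15 Å for C7-C1 proved 0.18 Å too short. Side by side, C7-C1 at the transition state, 2.33 Å, is longer than C3-C9, 2.19 Å.

A distance gains meaning beside its end point. The calculation also has C3-C9 at 1.52 Å at the product end of the path and C7-C1 at 1.56 Å. Now a second measure: bond orders are Wiberg bond orders in the IAO basis and charges are IAO charges, at B3LYP-D3(BJ)/def2-SVP. The saddle point carries C3-C9 with a bond order of 0.38 at the transition state and C7-C1 with a bond order of 0.31. The bonds of the four-carbon chain show C8-C4 with a bond order of 1.33, C3-C8 with a bond order of 1.46 and C4-C7 with a bond order of 1.51. At the chlorine end stands C9-C1 with a bond order of 1.50.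

How far have the new bonds come? C3-C9 stands at 38% of its change in bond order, and C7-C1 stands at 32% of its change in bond order. The two forming bonds have made 35% of their change in bond order on average. The blind forecast that the transition state would be central does not hold: the saddle point is early. Does anything stop on the way from one end to the other? The path has a single stage.

Energy is the remaining question, and it needs a stated convention: here the level is ωB97M-V/def2-TZVP//B3LYP-D3(BJ)/def2-SVP in the gas phase, energies are told in electronic energy and a barrier is measured from the reactant at its lowest located minimum, save where something else is named. The balance of the whole step comes to a reaction energy of -43.3 kcal/mol at ωB97M-V/def2-TZVP//B3LYP-D3(BJ)/def2-SVP in the gas phase, in electronic energy, between the reactant and the product, each at its lowest located minimum. Can a surrounding medium move the climb? At B3LYP-D3(BJ)/def2-SVP, in electronic energy, the SMD (solvation model based on density) continuum model of toluene in place of the gas phase moves the barrier, counted from the reactant at its lowest located minimum, by 0.3 kcal/mol: the two values count as about the same. Then a second medium: at B3LYP-D3(BJ)/def2-SVP, in electronic energy, the SMD (solvation model based on density) continuum model of acetonitrile in place of the gas phase moves the barrier, counted from the reactant at its lowest located minimum, by 0.6 kcal/mol: the two values count as about the same. How high is the climb, and how much of the answer hangs on the method? One set of structures, the saddle point and the minima on both sides as optimised at B3LYP-D3(BJ)/def2-SVP, gives a barrier in electronic energy above the reactant at its lowest located minimum in the gas phase of 22.5 kcal/mol at B3LYP-D3(BJ)/def2-SVP, 28.4 kcal/mol at B3LYP/6-31G(d), 25.9 kcal/mol at M06-2X/6-311+G(d,p), 21.9 kcal/mol at PBE0-D3(BJ)/def2-TZVP and 27.3 kcal/mol at ωB97M-V/def2-TZVP. The blind forecast of 25.0 kcal/mol for the barrier in electronic energy above the reactant at its lowest located minimum at ωB97M-V/def2-TZVP//B3LYP-D3(BJ)/def2-SVP in the gas phase proved 2.3 kcal/mol too low.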